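`FC(F)[S@@:9]([S:3][CH3:7])=[O:6]`

Five atoms make up the ring in which the bonds change: H7, C7, S3, S9 and O6. The reaction as drawn is `FC(F)[S@@:9]([S:3][CH3:7])=[O:6]>>[CH2:7]=[S:3].FC(F)[S:9][OH:6]`. As drawn, from left to right, this step is a syn elimination of a thiosulfinate over five centres, giving a thiocarbonyl compound and a sulfenic acid.

Take the reactant, `[CH3:7][S:3][S@@:9](=[O:6])C(F)F`, atom by atom. It has two sulfur atoms joined to each other. S9 carries a difluoromethyl group and a double bond to the oxygen O6. S3 carries the methyl group whose carbon is C7, and H7 is one of the three hydrogens on C7. Going round the ring, H7 is bonded to C7, C7 to S3, S3 to S9 and S9 to O6, and the new bond H7-O6 closes the circle.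

Reading the two sides of the drawing against each other, H7-O6 forms, H7-C7 breaks and S3-S9 breaks. C7-S3 rises to a double bond. S9-O6 drops to a single bond. One molecule goes in and two come out: the thiocarbonyl compound `[CH2:7]=[S:3]` and the sulfenic acid `[OH:6][S:9]C(F)F`. S9 ends up holding the difluoromethyl group and O6, while S3 stays with C7.

Energies come in now, and one convention covers them: unless the sentence names something else, read every energy as electronic energy at B3LYP-D3(BJ)/def2-SVP in the gas phase and every barrier as measured from the minimum at the reactant end of the path. Likewise, bond orders are Wiberg bond orders in the IAO basis.

Three bonds in the ring are the ones to watch along the path: H7-O6, H7-C7 and S3-S9. The point at 1% of the stretch of the path in which the bonds change has an electronic energy at B3LYP-D3(BJ)/def2-SVP in the gas phase of 1.5 kcal/mol above the minimum at the reactant end of the path, with 1.93 Å for H7-O6 (bond order 0.06), 1.11 Å for H7-C7 (0.89), 2.33 Å for S3-S9 (0.69).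

Where does the transition state lie? The transition state is reached at 52% of the stretch of the path in which the bonds change. Read H7-O6, H7-C7 and S3-S9 again at that spot. The point at 52% of the stretch of the path in which the bonds change has an electronic energy at B3LYP-D3(BJ)/def2-SVP in the gas phase of 16.8 kcal/mol above the minimum at the reactant end of the path, with 1.20 Å for H7-O6 (bond order 0.48), 1.40 Å for H7-C7 (0.41), 2.59 Å for S3-S9 (0.40). The point at 52% of that stretch is not the path's end: its energy stands 6.2 kcal/mol above the minimum at the product end of the path. The step as a whole has a 10.6 kcal/mol reaction energy between the minima at the two ends of the path, in electronic energy at B3LYP-D3(BJ)/def2-SVP in the gas phase.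

How high is the barrier? In the calculation the step has a 16.8 kcal/mol barrier above the minimum at the reactant end of the path, in electronic energy at B3LYP-D3(BJ)/def2-SVP in the gas phase. Beside it stands a 27.7 kcal/mol barrier above the minimum at the reactant end of the path, in electronic energy at ωB97M-V/def2-TZVP//B3LYP-D3(BJ)/def2-SVP in the gas phase.

And do the bonds change together or one after the other? Along the path H7-C7 and H7-O6 change together. For the exact places on the path, H7-C7 reaches half of its change at 50% of the stretch of the path in which the bonds change, and H7-O6 reaches half of its change at 51% of that stretch. The remaining bond to read is S3-S9. S3-S9 reaches half of its change at 51% of that stretch.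

How do the three bonds stand against one another at the transition state? At the transition state, H7-O6, H7-C7 and S3-S9 are about equally far along.

And how far along is the transition state on the whole? Early or late is judged here by the bond orders: on average the three forming and breaking bonds have come 57% of their way at the transition state (early under 40%, late over 60%), which makes it central; the place on the way, in per cent of the stretch, is a second measure. The def2-SVP basis is too small for the bonds of oxidised sulfur. B3LYP-D3(BJ)/def2-SVP puts this step's reaction energy too low: on the same geometries ωB97M-V/def2-TZVP gives +19.5 kcal/mol.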